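`CC[N:7]=[N+:9]=[N-:5].CC/[CH:8]=[CH:2]/C`

An ethyl group sits on N7 of the azide `CC[N:7]=[N+:9]=[N-:5]`, while N9 and N5 carry no group. In the alkene `CC/[CH:8]=[CH:2]/C`, C8 bears an ethyl group and C2 a methyl group, each with one hydrogen, and the double bond C8-C2 is drawn trans.

What stands on the other side of the arrow? One molecule, `CC[N:7]1[N:9]=[N:5][C@@H:2](C)[C@@H:8]1CC`.

The step drawn here, read from left to right, is a 1,3-dipolar cycloaddition of an azide to an alkene.

Which bonds are new? Two bonds form: N7-C8 joins the ethyl-bearing nitrogen of the azide to the ethyl-bearing carbon of the alkene, and N5-C2 joins the terminal nitrogen to the methyl-bearing carbon.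

Which bonds are gone? No bond breaks as drawn. N7-N9 drops to a single bond, and C8-C2 drops to a single bond.

What becomes of the formal charges? The azide is drawn with a positive charge on N9 and a negative charge on N5, and the product is drawn with none.

What does the product look like at the reacting atoms? N7, N9, N5, C2 and C8 make up a five-membered ring of three nitrogens and two carbons, whose one double bond lies between N9 and N5. The two ethyl groups stand on the neighbouring ring atoms N7 and C8, and C8 and C2 are both stereocentres.

The two levels differ in how the energy is computed, not in the structures: the geometries are those of B3LYP-D3(BJ)/def2-SVP; all energies are electronic energies in the gas phase; by reaction energy is meant the difference between the separate, relaxed molecules of the two sides.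

This step's reaction energy reads -29.4 kcal/mol at B3LYP-D3(BJ)/def2-SVP and -32.4 kcal/mol at ωB97M-V/def2-TZVP: the reaction energy shifts by -3.0 kcal/mol.

Among the 636 steps counted for this class, the median shift is -2.8 kcal/mol, with eight of ten between -3.9 kcal/mol and -1.6 kcal/mol; this step is among those counted and lies inside that span.

On a further step of the class, its reaction energy at B3LYP-D3(BJ)/def2-SVP less 2.8 kcal/mol stands for the one at ωB97M-V/def2-TZVP, with a margin of 1.2 kcal/mol, as far as that span reaches from the median; the margin is on the shift between the two levels alone, not on how accurate either level is.

Worked on this step, -29.4 kcal/mol less 2.8 kcal/mol makes -32.2 kcal/mol, against -32.4 kcal/mol at ωB97M-V/def2-TZVP; the difference, 0.2 kcal/mol, is inside the margin.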